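I start with what the forecaster could see. It had the two drawn structures, the list of bonds that change, the method and the question. It had no number from the calculation. I put myself in the same seat.

The reactant is `O=[C:2](C/[N:1]=[CH:6]/O)[NH2:5]`. A primary amide sits at one end, with N5 on the carbonyl carbon C2. One methylene group further on comes N1, doubly bonded to C6, and C6 carries a hydroxyl group. The product is `O=[C:2]1C[N:1]1[CH:6](O)[NH2:5]`. There N1, the methylene carbon and C2 make a ring of three atoms, and the carbonyl group stays on C2. I go through the bonds. N5-C6 forms. C2-N1 forms. C2-N5 breaks. C6-N1 drops to a single bond. The amino group moves from C2 to C6 while N1 takes its place on C2. The reacting atoms N5, C6, N1 and C2 close a ring of four atoms at the saddle point.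

Now the forecaster's line of thought. The forecaster reasoned that N5 should be a poor nucleophile because its lone pair is shared with the carbonyl group. It reasoned that this stabilisation would have to be given up as the amide bond stretches. The forecaster thought that the hydroxyl group would make C6 less electrophilic than a bare imine carbon. The forecaster judged that the small ring with its carbonyl carbon would leave the product destabilised. The forecaster concluded that the climb should be steep and that the transition state should be late. It expected the breaking amide bond to be stretched well beyond its amide value. It expected the new bond from N5 to C6 to be only a little longer than a normal single bond.

I turn to the geometry. I ask where N5 stands between its two carbons. Toward C6, the optimised saddle point has an N5-C6 distance of 1.51 Å at the transition state. The forecast of 1.66 Å for N5-C6 is 0.15 Å longer than the calculated value and counts as a hit. Then the bond that N5 gives up. It begins from a C2-N5 distance of 1.36 Å at the reactant end of the path, and the saddle point shows a C2-N5 distance of 1.84 Å at the transition state. On this second distance, the forecast of 1.98 Å for C2-N5 is 0.14 Å longer than the calculated value and counts as a hit. The ring closure is left, and here I find a C2-N1 distance of 1.72 Å.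

Lengths alone do not tell me how far each bond has come. I need bond orders, and a convention for them: by bond order is meant the Wiberg bond order in the IAO basis, by charge the IAO charge, at B3LYP-D3(BJ)/def2-SVP. N5-C6 has covered 83% of the way to its product bond order at the transition state. C2-N1 has covered 52% of the way to its product bond order. C2-N5 has covered 62% of the way to its product bond order. On average the three forming and breaking bonds stand at 66% of their change in bond order. As for the position of the saddle point on the path, the blind forecast that the transition state would be late holds: this is a late transition state.

What moves at the top? The structure has a single imaginary frequency of 382i cm-1. In that mode C2-N1 makes up 51% of the stretching of the three forming and breaking bonds in the imaginary mode, and C2-N5 makes up 47% of the stretching of the three forming and breaking bonds in the imaginary mode.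

The energies remain. I fix the convention once: what follows is electronic energy at ωB97M-V/def2-TZVP on geometries from B3LYP-D3(BJ)/def2-SVP in the gas phase wherever nothing else is named, with each barrier counted from the minimum at the reactant end of the path. Between the two minima the calculation gives a reaction energy in electronic energy between the minima at the two ends of the path at ωB97M-V/def2-TZVP//B3LYP-D3(BJ)/def2-SVP in the gas phase that comes to 42.8 kcal/mol. For the climb itself I get a barrier in electronic energy above the minimum at the reactant end of the path at ωB97M-V/def2-TZVP//B3LYP-D3(BJ)/def2-SVP in the gas phase that comes to 68.3 kcal/mol. Set against that number, the blind forecast of 48.0 kcal/mol for the barrier in electronic energy above the minimum at the reactant end of the path at ωB97M-V/def2-TZVP//B3LYP-D3(BJ)/def2-SVP in the gas phase lies 20.3 kcal/mol under the calculated value.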